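At the reactant end of the path, before any bond has started to change, the molecule is `N#CC/C=[C:3]1\[CH2:2][C:8](=O)[O:4]1`. What is its skeleton? C3, C2, C8 and O4 make up a ring of four atoms. C2 is a methylene carbon with two hydrogens, and it is bonded to C3 and to C8. C8 is the carbonyl carbon of the ester group in the ring, with its carbonyl oxygen outside the ring. O4 is the ester oxygen, and it links C8 to C3.

What stands on C3? This ring carbon bears no hydrogen. It carries a double bond out of the ring to an unlabelled alkene carbon, and that alkene carbon bears one hydrogen and a cyanomethyl group, a methylene unit joined to a cyano group. This is the one carbon chain attached to the ring.

Where does the path lead? The reaction as drawn is `N#CC/C=[C:3]1\[CH2:2][C:8](=O)[O:4]1>>N#CCC=[C:3]=[O:4].O=[C:8]=[CH2:2]`.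

As drawn, from left to right, this step is a [2+2] cycloreversion of a 4-alkylidene beta-lactone to two ketenes.

Which bonds break? Two of them: C2-C3 breaks and C8-O4 breaks. These two bonds of the ring share no atom. No new bond joins atoms that were apart in the reactant.

What becomes of the other two bonds of the ring? Both are single in the reactant. C2-C8 rises to a double bond, and O4-C3 rises to a double bond. The ring atoms thereby part into two pairs, C2 with C8 and C3 with O4.

Which product receives which pair? C3 and O4 end in `N#CCC=[C:3]=[O:4]`. There C3 stands between O4 and the former alkene carbon, to each of which it has a double bond, and the cyanomethyl group stays on that alkene carbon. C2 and C8 end in `O=[C:8]=[CH2:2]`. There C8 stands between its carbonyl oxygen and C2, and C2 is the methylene end with its two hydrogens. The cyano group stays outside the bonds that change.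

Energies are electronic, at B3LYP-D3(BJ)/def2-SVP in the gas phase, counted from the minimum at the reactant end of the path; how far a bond has come means the share made of its change in Wiberg bond order between the path's two ends.

This step's barrier is 48.2 kcal/mol and its reaction energy +25.5 kcal/mol.

The saddle point in numbers: C2-C3 1.73 Å (bond order 0.64) and C8-O4 2.37 Å (bond order 0.13).

On the mean the two breaking bonds have come 61% of their way at the saddle point; the 53 steps of its class computed alike show a median of 57%, eight of ten between 54% and 62%: this step lies at the upper edge of that span, within a point of its end.

Of these steps the half with a reaction energy of +24.5 kcal/mol or under has its saddle points at a median of 60%, the other half at 56%: in this class the bonds have come further at the saddle points of the less uphill steps; this step is of the more uphill half.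

Its class beside two others computed alike, in the order of their median reaction energies; each gives that median and the median of how far the bonds have come at the saddle points: 231 steps of the kind a diimide reduction of an alkene: -71.4 kcal/mol, 21%; 70 steps of the kind a ring closure of an alpha-diazoimine to a 1,2,3-triazole: -21.4 kcal/mol, 20%; this step's own class, 53 steps: +24.5 kcal/mol, 57%.

Of every 100 steps of this step's class 0 have the bond in C2-C3's place further along at the saddle point, 98 the one in C8-O4's place, and in 2 the two are level or no call can be made; in this step C8-O4 is the further along.

On a next step of this step's class allow for 5 points to either side of the class's median: eight of ten or more of its steps lie within that.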